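`Cl[C:3]([CH:5]=[CH2:8])=[CH2:7].O=C1C=C(Br)C(=O)[CH:2]=[CH:6]1>>O=C1C=C(Br)C(=O)[C@H:2]2[CH2:7][C:3](Cl)=[CH:5][CH2:8][C@@H:6]12`

`FC(F)(F)[C:3]([CH:5]=[CH2:8])=[CH2:7].O=C1C=C(Br)C(=O)[CH:2]=[CH:6]1>>O=C1C=C(Br)C(=O)[C@@H:2]2[CH2:7][C:3](C(F)(F)F)=[CH:5][CH2:8][C@H:6]12`

As drawn, from left to right, either reaction is a Diels-Alder reaction.

The chloro member and the trifluoromethyl member differ at one place: the group on C3 of the diene, a chlorine atom in the chloro member and a trifluoromethyl group in the trifluoromethyl member. The rest of the two drawings is identical, except that the products are drawn with mirror-image ring fusions at C2 and C6; the hand is arbitrary, as each reaction gives both enantiomers. Each diene is a butadiene with C7 and C8 as its two end carbons, both methylene groups, and C3 and C5 as its two inner carbons. Its double bonds are C3-C7 and C8-C5. The partner is the same molecule in both reactions: a quinone, a six-membered ring with two carbonyl groups and two ring double bonds. One of those double bonds carries a bromine atom; the other, C6-C2, is the one that reacts.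

In both reactions two bonds form, C8-C6 and C7-C2, and no bond breaks. C3-C7, C8-C5 and C6-C2 each drop to a single bond, and C5-C3 rises to a double bond. The changed group sits on C3, which takes part in neither new bond but is bonded directly to C7, an atom that gains one.

Each product is a fused bicycle. The new six-membered ring runs through C2, C7, C3, C5, C8 and C6 and shares C6-C2 with the quinone ring. The chlorine or the trifluoromethyl group stays on C3, and the quinone ring keeps both carbonyl groups and its bromine-bearing double bond.

The energies at both levels rest on the geometries optimised at B3LYP-D3(BJ)/def2-SVP; a gap is called only where it is larger than 1.0 kcal/mol; for either member a barrier is the height above the separated molecules; the numbers compared are electronic energies in the gas phase.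

At B3LYP-D3(BJ)/def2-SVP the calculation gives 6.1 kcal/mol for the chloro member and 4.9 kcal/mol for the trifluoromethyl member; the trifluoromethyl member's is the lower by 1.2 kcal/mol.

The chloro member comes to a barrier of 10.0 kcal/mol at B3LYP-D3(BJ)/def2-TZVP, the trifluoromethyl member to one of 9.6 kcal/mol: 0.4 kcal/mol apart, and so too close to call.

The chloro member's barrier moves by +3.9 kcal/mol from B3LYP-D3(BJ)/def2-SVP to B3LYP-D3(BJ)/def2-TZVP, the trifluoromethyl member's by +4.7 kcal/mol; the trifluoromethyl member's barrier less the chloro member's makes a gap of -1.2 kcal/mol before the change and of -0.4 kcal/mol after, a move of 0.8 kcal/mol.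

Taking the counted pairs of the class together, 3,505 pairs of 3,749 reactions, a gap moves by 0.3 kcal/mol in the median where a barrier moves by 4.1 kcal/mol (sizes alone), and by 0.7 kcal/mol or less in eight pairs of ten; of the 2,051 pairs whose gap is called at B3LYP-D3(BJ)/def2-SVP, the order is kept at B3LYP-D3(BJ)/def2-TZVP by 1,809, turned round by 2 and too close to call for 240; this pair is one of those counted.

With a further pair of the class in view, take the gap at B3LYP-D3(BJ)/def2-SVP as the estimate of the gap at B3LYP-D3(BJ)/def2-TZVP, usually to within 0.7 kcal/mol; a single barrier is another matter: its median move, 4.1 kcal/mol, is at least twice the gap's, 0.3 kcal/mol; none of these numbers says how accurate either level is.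

With 0.8 kcal/mol, the move of this pair's gap lies beyond the 0.7 kcal/mol that eight of ten keep; the order of the two is called at B3LYP-D3(BJ)/def2-SVP and too close to call at B3LYP-D3(BJ)/def2-TZVP.

How often such an estimate holds was counted on some computed cases of the class; for further cases it may hold less often.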